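In `COC[N:9]([C:8](C)=[O:2])[Si:7](C)(C)C>>COC/[N:9]=[C:8](\C)[O:2][Si:7](C)(C)C`, the bond Si7-O2 has to be made and the bond Si7-N9 has to be broken. The step drawn here, read from left to right, is a 1,3-shift of a silyl group from nitrogen to oxygen.

The reactant is a neutral tertiary amide of acetic acid. Its nitrogen atom, N9, carries three substituents: the carbonyl carbon C8, the silicon atom Si7 and the methylene carbon of a methoxymethyl group. C8 bears a methyl group and is doubly bonded to O2, which has no other partner. Si7 bears three methyl groups, and N9 is its fourth neighbour. The methoxymethyl group is a short ether chain: its methylene carbon stands between N9 and an oxygen atom, and that oxygen carries a methyl group. The atoms N9, C8 and O2 form a chain, and Si7 stands at the nitrogen end of that chain in the reactant.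

The product is a silyl imidate, with Si7 at the oxygen end of the same chain. Si7-O2 is the new bond, N9-C8 rises to a double bond, and C8-O2 drops to a single bond. O2 now links C8 to Si7, and N9 now has C8 and the methoxymethyl group as its two neighbours. Reactant and product are isomers, with the same atoms and no formal charge on either side. The bonds of the methyl groups and of the methoxymethyl chain are the same on both sides of the arrow.

The geometries come from B3LYP-D3(BJ)/def2-SVP; the barriers, electronic energies in the gas phase, count from the reactant at its lowest located minimum. From M06-2X/def2-TZVP to ωB97M-V/def2-TZVP this step's barrier goes from 18.9 kcal/mol to 17.2 kcal/mol: by -1.7 kcal/mol. Eight of ten of the 77 steps of its class computed alike show a move between -1.7 kcal/mol and -0.8 kcal/mol, with a median of -1.3 kcal/mol: this step lies at the lower edge of that span. What to allow for on a next step of this class computed alike: 0.5 kcal/mol around the barrier at M06-2X/def2-TZVP with the class's median added, as in eight of ten or more of these steps. Held against this step: the sum, 17.6 kcal/mol, lies 0.4 kcal/mol from the barrier at ωB97M-V/def2-TZVP, 17.2 kcal/mol: inside the allowance.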